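The structure to read is `CNC(=O)c1[nH]c2c(=O)n(C)[cH:7][c:11](-[c:3]3[c:1]([O:4][c:5]4c(C)cc(F)cc4C)ccc(C(C)(C)O)[cH:2]3)[c:8]2[cH:6]1`. Start at the methyl on the amide nitrogen: the amide carbonyl sits on a five-membered ring holding a nitrogen with its hydrogen, and that ring shares a bond with a six-membered pyridone ring whose nitrogen bears a methyl. Along the pyridone, C7 leads to C11, and C11-C3 joins it to a benzene ring that carries a hydroxyl-bearing carbon with two methyls and, through an ether, a fluorinated dimethylphenyl ring. Geometries and energies come from OrbMol v2, a neural network potential. Rotation about C11-C3 is the motion in question. The step is a biaryl-type turn through the plane. Next to the axis, C1 bears an ether oxygen, C2 bears a hydrogen, C8 belongs to a fused ring and C7 bears a hydrogen. In the flat form C8 lines up with C2, and C7 with C1.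

The forecaster, seeing only the drawing, reasoned that the flat form brought two pairs of atoms together. The meeting of H2 with H6 seemed softened, as the five-membered ring splayed H6 away from the axis, and it was mistakenly judged cheaper than the usual contact between hydrogens in biphenyl, though a peri-type hydrogen like H6 makes a tighter contact even with that splay. The meeting of O4 with H7 seemed crowded yet partly attractive, the oxygen being small and H7 somewhat acidic beside the ring nitrogen. Conjugation regained across the bond was taken to offset part of the strain, leaving what, on that mistaken view of H6, was in effect a biaryl with a lone ortho substituent. The main added cost was placed on the dimethylfluorophenyl group, pictured leaning over the pyridone face at the start and losing some dispersion on flattening, though the ether could swing away for relief. The forecaster therefore settled on a barrier only modestly above that of biphenyl, and on a starting twist near the normal value for such a biaryl, enlarged a little by the bulky ether.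

The potential learned to reproduce ωB97M-V/def2-TZVPD energies and forces. The geometry comes first. The angle between the two ring planes reads 0° at the transition state, against about 45° in the first minimum and about 45° in the second minimum. The torsion C8-C11-C3-C1 is 180° at the transition state. At the transition state C11-C3 comes to 1.49 Å; it is 1.48 Å in the first minimum and 1.48 Å in the second minimum. Two contacts mark the passage. Where C8 passes C2, the nearest approach is H6···H2 at 1.69 Å. Where C7 passes C1, H7···O4 closes to 1.97 Å at the transition state. The group joined through C1-O4 turns as well. For the twist at the start the guess was 48°, about 3° too wide.

Gas-phase electronic energy is meant, and barriers count from the starting minimum. The path crosses a saddle point 6.0 kcal/mol above the start. Only one starting conformer was followed. The guess for the barrier, 3.5 kcal/mol, lay 2.5 kcal/mol too low. The end lies at 0.0 kcal/mol against the start, which counts as level. Only this passage was computed, not the one that brings C8 past C1.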